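Question: for the step `[H]/[N:3]=[CH:8]/[C:2](=O)NC=C>>[H]/[C-:8]=[NH+:3]/[C:2](=O)NC=C`, how high is the barrier at each of the levels applied to it, and by how much do the other levels differ from the level of the geometry?

Answer. Start from the drawn reactant `[H]/[N:3]=[CH:8]/[C:2](=O)NC=C`. C8 is an imine carbon: it carries one hydrogen, is double-bonded to N3 and is single-bonded to the carbonyl carbon C2. N3 carries one hydrogen and has no other neighbour than C8. C2 bears the carbonyl oxygen and the amide nitrogen, and that nitrogen carries a vinyl group. In the product `[H]/[C-:8]=[NH+:3]/[C:2](=O)NC=C` the carbonyl carbon is attached to N3, which is drawn with a positive formal charge, while C8 keeps its hydrogen and is drawn with a negative formal charge at the end of the chain. The amide part and the vinyl group are drawn the same on both sides. So the acyl carbon moves from one end of the imine unit to the other: C2-N3 forms and C2-C8 breaks. At the saddle point the reacting atoms C2, N3 and C8 form a ring of three atoms.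

What remains open is a matter of energy. How high is the barrier of this shift at the level of the geometry? What do the other levels give as single points on the same optimised structures? What does the dispersion term contribute?

The convention comes before any value: the level is B3LYP-D3(BJ)/def2-SVP in the gas phase and the energies are given in electronic energy, unless something else is named; a barrier is counted from the minimum at the reactant end of the path.

For the barriers, on the geometries optimised at B3LYP-D3(BJ)/def2-SVP, the saddle point's and those of the minima on both sides, the barrier in electronic energy above the minimum at the reactant end of the path in the gas phase comes to 73.5 kcal/mol at B3LYP-D3(BJ)/def2-SVP, 73.1 kcal/mol at B3LYP/def2-SVP and 71.7 kcal/mol at ωB97M-V/def2-TZVP.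

The reaction energies belong to a paragraph of their own. At the level of the optimisation the calculation finds a reaction energy of 36.3 kcal/mol in electronic energy between the minima at the two ends of the path at B3LYP-D3(BJ)/def2-SVP in the gas phase. With the dispersion term left out the result is a reaction energy of 36.2 kcal/mol in electronic energy between the minima at the two ends of the path at B3LYP/def2-SVP//B3LYP-D3(BJ)/def2-SVP in the gas phase. The third level yields a reaction energy of 35.4 kcal/mol in electronic energy between the minima at the two ends of the path at ωB97M-V/def2-TZVP//B3LYP-D3(BJ)/def2-SVP in the gas phase.

Now the shifts of the barrier, in the same order of levels. For the dispersion term, at B3LYP-D3(BJ)/def2-SVP, in electronic energy, the D3(BJ) dispersion term moves the barrier, counted from the minimum at the reactant end of the path, by 0.4 kcal/mol, which counts as about the same. For the third level, set against B3LYP-D3(BJ)/def2-SVP, ωB97M-V/def2-TZVP//B3LYP-D3(BJ)/def2-SVP lowers the barrier, counted from the minimum at the reactant end of the path, by 1.8 kcal/mol, both in electronic energy in the gas phase.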